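The question: what does the step `[N-:3]=[N+:9]=[O:2].c1cc([C:5]#[CH:6])ccn1>>c1cc(-[c:5]2[o:2][n:9][n:3][cH:6]2)ccn1` do to its atoms, and which bonds stand on the product side that the reactant side lacks?

In the alkyne `[CH:6]#[C:5]c1ccncc1`, C5 and C6 are the two ends of the triple bond: C5 carries a pyridine ring, joined through the ring carbon opposite the ring nitrogen, and C6 carries a hydrogen atom. In nitrous oxide `[N-:3]=[N+:9]=[O:2]`, a chain of three atoms, O2 and N3 are the two ends and N9 stands between them; N9 bears a formal positive charge, N3 a formal negative charge, and O2 a formal charge of zero. As drawn, from left to right, this step is a 1,3-dipolar cycloaddition of nitrous oxide to an alkyne.

The product `c1cc(-[c:5]2[cH:6][n:3][n:9][o:2]2)ccn1` is a single molecule, and every atom of the two starting molecules stands in it. Its new ring has five atoms: O2, N9, N3, C6 and C5. Two bonds form. O2-C5 places the oxygen on the carbon that carries the pyridine ring, and N3-C6 places the end nitrogen on the carbon that carries the hydrogen atom. No bond between labelled atoms is lost outright. O2-N9, a double bond on the left, drops to a single bond. C5-C6, a triple bond on the left, stands as a double bond of the ring on the right. Both formal charges are gone in the product as drawn.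

The geometries, the harmonic frequencies and the energies all come from one level, B3LYP-D3(BJ)/def2-SVP in the gas phase; a reaction energy here is the product side's energy less the reactant side's, taken between the separate, relaxed molecules of the two sides; throughout this class two molecules become one. This step's reaction energy is -45.2 kcal/mol in electronic energy and -41.6 kcal/mol with zero-point energy: a correction of +3.6 kcal/mol. The correction is a change in zero-point energy, the energy that every vibration keeps even at absolute zero: where two molecules join, part of their translation and rotation turns into new vibrations, which add to the product side's zero-point energy. Class aside, over 22,029 computed steps in which two molecules become one, none larger than 28 non-hydrogen atoms, the correction has a median of +4.5 kcal/mol, and four in five lie between +3.4 kcal/mol and +5.6 kcal/mol; where no class is known, add 4.5 kcal/mol to the electronic reaction energy and keep a margin of 1.1 kcal/mol. That margin comes from the classes counted, most of them cycloadditions, and holds less often outside them. +3.5 kcal/mol is the median correction of 56 counted steps of this one class; four in five of them lie from +3.2 kcal/mol to +3.9 kcal/mol; this step's own correction lies inside that range. The finer rule puts the reaction energy with zero-point energy of a further step of the class at its electronic reaction energy plus 3.5 kcal/mol, margin 0.4 kcal/mol (how far that range reaches from its median); a margin here is on the correction alone, not on the reaction energy's own accuracy. Here the rule by the count of molecules yields -40.7 kcal/mol and the calculation -41.6 kcal/mol: a gap of 0.9 kcal/mol, inside that rule's margin of 1.1 kcal/mol. Worked with the class's median, -45.2 kcal/mol plus 3.5 kcal/mol comes to -41.7 kcal/mol, 0.1 kcal/mol from the computed -41.6 kcal/mol, inside the class's margin of 0.4 kcal/mol; here the class's rule comes nearer.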